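The bonds to make and break in `CCOC(=O)[CH2:1][C:9](C)(C)[Se@:6](C)=[O:4]>>CCOC(=O)[CH:1]=[C:9](C)C.C[Se:6][OH:4]` are H1-O4, which forms, and H1-C1 and C9-Se6, which break. The step drawn here, read from left to right, is a selenoxide syn elimination. The reactant `CCOC(=O)[CH2:1][C:9](C)(C)[Se@:6](C)=[O:4]` is an ethyl ester whose carbonyl carbon is bonded to C1. C1 is a methylene carbon: it carries H1 and a further hydrogen, and its remaining bond is to C9. C9 bears two methyl groups and Se6, and it carries no hydrogen. Se6 is a stereogenic selenium centre with three groups as drawn: C9, a methyl group and O4, which is doubly bonded to it and carries no hydrogen. Along the bonds of the reactant, H1, C1, C9, Se6 and O4 stand in one connected chain, with H1 at one end and O4 at the other. Two molecules result. The unsaturated ester `CCOC(=O)[CH:1]=[C:9](C)C` has C1-C9 as a new double bond, with C1 bearing the ester group and one hydrogen and C9 bearing its two methyl groups. The other product, `C[Se:6][OH:4]`, has Se6 bonded to the methyl group and to O4 by a single bond, and O4 bears the former H1. Measured from the reactant at its lowest located minimum, the two barriers share one level, B3LYP-D3(BJ)/def2-SVP, which also gave geometries and harmonic frequencies; the gas counts as ideal, 1 atm, 298.15 K; in this class one molecule passes through the saddle point. From electronic to Gibbs free energy a barrier adds three changes: zero-point energy, thermal enthalpy, and entropy times minus the temperature. The electronic barrier of this step, 13.8 kcal/mol, becomes 9.8 kcal/mol in free energy: the correction amounts to -4.0 kcal/mol. By itself the entropy term is -0.6 kcal/mol: on one molecule's way to the saddle point, translation and nearly all rotation stay as they were. Four in five of 158 counted steps of the class show a correction from -4.4 kcal/mol to -2.9 kcal/mol, median -3.6 kcal/mol; this step's correction lies inside that range. On a further step of the class take 3.6 kcal/mol off the electronic barrier and keep a margin of 0.8 kcal/mol: that held in at least four of five counted steps. On this step the rule predicts 10.2 kcal/mol, the calculation finds 9.8 kcal/mol, 0.4 kcal/mol away, inside the margin.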